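`FC(F)(F)c1ccc(/[CH:4]=[CH:9]/[CH2:6][SiH3:2])cc1>>FC(F)(F)c1ccc([C@@H:4]([CH:9]=[CH2:6])[SiH3:2])cc1`

`N#CC/[CH:4]=[CH:9]/[CH2:6][SiH3:2]>>N#CC[C@H:4]([CH:9]=[CH2:6])[SiH3:2]`

Each of the two reactions drawn here, read from left to right, is a 1,3-silyl shift of an allylsilane.

In both reactions the same allyl chain carries the same silyl group: C6 is a methylene carbon bonded to Si2, which bears three hydrogens, C6 is also bonded to C9, and C9 is joined to C4 by a double bond. The bond Si2-C4 forms and the bond Si2-C6 breaks, so silicon passes from one end of the chain to the other. Within the chain, C9-C4 drops to a single bond and C6-C9 rises to a double bond. The one group that is changed stands on C4, an atom that gains a bond to silicon. In the 4-(trifluoromethyl)phenyl member this group is a benzene ring, attached to C4 through one ring carbon and bearing a trifluoromethyl group on the ring carbon opposite. In the cyanomethyl member it is a methylene carbon bearing a cyano group. Each product is again an allylsilane: C6 is now a terminal methylene end, double-bonded to C9, and C4 bears four different substituents, namely hydrogen, the silyl group, the vinyl unit and the member's own group. Each product is drawn as a single stereoisomer at C4.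

All barriers here are electronic energies in the gas phase; two barriers that lie 1.0 kcal/mol or less apart count as too close to call; either member's barrier starts from the reactant at its lowest located minimum; one set of geometries, from B3LYP-D3(BJ)/def2-SVP, serves both levels.

At B3LYP-D3(BJ)/def2-SVP one finds a barrier of 47.5 kcal/mol for the 4-(trifluoromethyl)phenyl member and of 51.5 kcal/mol for the cyanomethyl member, a gap of 4.0 kcal/mol with the 4-(trifluoromethyl)phenyl member as the lower.

At ωB97M-V/def2-TZVP the barrier is 46.8 kcal/mol for the 4-(trifluoromethyl)phenyl member and 49.4 kcal/mol for the cyanomethyl member, a gap of 2.6 kcal/mol with the 4-(trifluoromethyl)phenyl member as the lower.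

From B3LYP-D3(BJ)/def2-SVP to ωB97M-V/def2-TZVP the 4-(trifluoromethyl)phenyl member's barrier moves by -0.7 kcal/mol and the cyanomethyl member's by -2.1 kcal/mol; taken as the cyanomethyl member's barrier less the 4-(trifluoromethyl)phenyl member's, the gap is +4.0 kcal/mol at B3LYP-D3(BJ)/def2-SVP and +2.6 kcal/mol at ωB97M-V/def2-TZVP, a move of 1.4 kcal/mol.

Among 245 counted pairs that 186 reactions of the class form, a barrier's move has a median size of 0.8 kcal/mol, a gap's move one of 0.5 kcal/mol, and eight of ten gaps move by no more than 1.5 kcal/mol; counted over the 158 pairs whose gap is called at B3LYP-D3(BJ)/def2-SVP: the same order at ωB97M-V/def2-TZVP in 135, the other order in none, too close to call in 23; this pair is one of those counted.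

Turning to a further pair of the class, carry the gap over from B3LYP-D3(BJ)/def2-SVP to ωB97M-V/def2-TZVP unchanged and allow 1.5 kcal/mol, which covers eight cases of ten; a barrier by itself moves by 0.8 kcal/mol in the median, more than a gap (0.5 kcal/mol) but less than twice as far; the 1.5 kcal/mol comes from the spread of the gaps' moves and says nothing of the error of either level.

This pair's own move of the gap, 1.4 kcal/mol, lies within the 1.5 kcal/mol that covers eight cases of ten; the pair's order holds: the 4-(trifluoromethyl)phenyl member has the lower barrier at B3LYP-D3(BJ)/def2-SVP and at ωB97M-V/def2-TZVP.

How often such an estimate holds was counted on some computed cases of the class; for further cases it may hold less often.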